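Which bonds change in `CCC[C@H:5]([CH3:6])[N+:7](C)(C)[O-:4]>>CCC[CH:5]=[CH2:6].C[N:7](C)[OH:4]`, and how high is the barrier of this step? H6-O4 has to form, while H6-C6 and C5-N7 have to break. The step drawn here, read from left to right, is a Cope elimination. The reactant `CCC[C@H:5]([CH3:6])[N+:7](C)(C)[O-:4]` is a tertiary amine oxide: N7 carries a formal positive charge and is bonded to two methyl groups, C5 and O4, and O4 carries a formal negative charge. C5 is a stereocentre that bears one hydrogen, a propyl chain, N7 and the methyl carbon C6, and H6 is one of the three hydrogens on C6. In the alkene `[CH2:6]=[CH:5]CCC`, C6-C5 rises to a double bond, C5 bears the propyl chain and one hydrogen, and C6 is a terminal methylene end. In the hydroxylamine `C[N:7](C)[OH:4]`, N7 is a neutral nitrogen and O4 bears the former H6. Both barriers are electronic energies in the gas phase, counted from the reactant at its lowest located minimum, on geometries from B3LYP-D3(BJ)/def2-SVP. +3.0 kcal/mol: by so much this step's barrier moves from B3LYP-D3(BJ)/def2-SVP, 17.9 kcal/mol, to B3LYP-D3(BJ)/def2-TZVP, 20.9 kcal/mol. In its class 81 steps are computed alike, median move +2.8 kcal/mol; the middle eight tenths reach from +1.5 kcal/mol to +3.7 kcal/mol: this step lies inside that span. For a next step of this class computed alike: add the class's median to the barrier at B3LYP-D3(BJ)/def2-SVP and allow for 1.3 kcal/mol: in eight of ten or more of these steps the sum lay that near the barrier at B3LYP-D3(BJ)/def2-TZVP. This step's own barriers, 17.9 kcal/mol at B3LYP-D3(BJ)/def2-SVP and 20.9 kcal/mol at B3LYP-D3(BJ)/def2-TZVP, differ by 3.0 kcal/mol; the sum with the median, 20.7 kcal/mol, is 0.2 kcal/mol off, within the allowance. The 81 steps counted include this step.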